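`Fc1cc(F)cc([C+]([CH:2]=[CH2:4])[CH:7]=[CH2:6])c1>>Fc1cc(F)cc(C2=[CH:7][CH2:6][CH2:4][CH+:2]2)c1`

`c1cc([C+]([CH:2]=[CH2:4])[CH:7]=[CH2:6])co1>>c1cc(C2=[CH:7][CH2:6][CH2:4][CH+:2]2)co1`

As drawn, from left to right, either reaction is a 4 pi electrocyclic ring closure of a pentadienyl cation.

A single group separates the two structures: the ring on the unlabelled carbon of the five-carbon chain is a benzene ring bearing two fluorine atoms in the 3,5-difluorophenyl member, and a furan ring, bonded through a carbon one atom removed from the oxygen, in the 3-furyl member. Each reactant carries its formal positive charge on that unlabelled carbon, which also bears two vinyl arms: C2 is doubly bonded to the terminal C4 on one side, and C7 is doubly bonded to the terminal C6 on the other. In both reactions one bond forms, C4-C6, between the two terminal methylene carbons, and no bond breaks. C4-C2 drops to a single bond, and C7-C6 drops to a single bond. The group sits further off from the new bond: its carbon stands next to C2 and C7, two bonds from C4 and two from C6. Each product is a five-membered carbocyclic cation that keeps the group. In that ring, the carbon with the group is doubly bonded to C7, and the formal positive charge stands on C2.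

No structure is optimised anew for the other kind of energy: geometries and harmonic frequencies are those of B3LYP-D3(BJ)/def2-SVP; either member's barrier starts from the reactant at its lowest located minimum; the level and the medium stay the same throughout: B3LYP-D3(BJ)/def2-SVP, in the gas phase; gaps of 1.0 kcal/mol or less are left uncalled; 298.15 K and 1 atm, ideal gas, are the conditions of the free energies.

For the 3,5-difluorophenyl member the barrier in electronic energy is 12.1 kcal/mol, for the 3-furyl member it is 16.1 kcal/mol: the 3,5-difluorophenyl member has the lower barrier, by 4.0 kcal/mol.

The 3,5-difluorophenyl member comes to a barrier of 12.0 kcal/mol in free energy, the 3-furyl member to one of 16.0 kcal/mol: the two lie 4.0 kcal/mol apart, and the 3,5-difluorophenyl member has the lower barrier.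

The change from electronic energy to free energy moves the 3,5-difluorophenyl member's barrier by -0.1 kcal/mol and the 3-furyl member's by -0.1 kcal/mol: taken as the 3-furyl member's barrier less the 3,5-difluorophenyl member's, the gap is +4.0 kcal/mol before the change and after, the same to the tenth.

With 48 pairs of 35 reactions of this class counted, the median size of a barrier's move is 0.1 kcal/mol, that of a gap's move 0.2 kcal/mol; 0.8 kcal/mol or less is the move of eight gaps in ten; 43 of the pairs have a gap that is called in electronic energy: in free energy the order is kept in 41 of these, turned round in none and too close to call in 2; this pair is among those counted.

As for a further pair of this class, the gap in electronic energy carries over to free energy as it is, within 0.8 kcal/mol in eight cases of ten; a barrier's own median move, 0.1 kcal/mol, does not exceed a gap's 0.2 kcal/mol; none of these numbers says how accurate the harmonic treatment is.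

The gap of this pair moves by 0.0 kcal/mol, which lies within the 0.8 kcal/mol that covers eight cases of ten; the 3,5-difluorophenyl member has the lower barrier in electronic energy and in free energy alike: the order holds.

How often such an estimate holds was counted on some computed cases of the class; for further cases it may hold less often.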